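`CS[C:3]([O:1][CH2:5][C:2](c1ccccn1)=[CH2:4])=[S:7]`

How far along its path does the saddle point of this rearrangement lie, how does that go with the reaction energy inside its class and from class to class, and does this step go with its class?

S7-C4 has to form and O1-C5 has to break in the reaction `CS[C:3]([O:1][CH2:5][C:2](c1ccccn1)=[CH2:4])=[S:7]>>CS[C:3](=[O:1])[S:7][CH2:4][C:2](c1ccccn1)=[CH2:5]`. The step drawn here, read from left to right, is a concerted [3,3] rearrangement of an O-allylic thiono compound to the S-allylic thiolo compound.

In the reactant C3 is the carbon of the thiocarbonyl unit: it has a double bond to S7, a single bond to O1 and a methylthio group. O1 is joined to the methylene carbon C5, C5 to C2, and C2 by a double bond to the terminal methylene carbon C4. C2, the middle carbon of this allyl unit, also bears a pyridine ring, attached through the ring carbon next to the ring nitrogen. C4 and C5 each bear two hydrogens and no other group. S7 has no bond to any carbon but C3 in the reactant.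

In the product S7 is bonded to C3 and to C4, and O1 is bonded to C3 alone, as a carbonyl oxygen. C3 still bears the methylthio group, so it now carries two sulfur atoms and one oxygen atom. C4 has become the methylene carbon attached to sulfur, and C5 has become the terminal methylene carbon, double-bonded to C2. In the same step C3-O1 rises to a double bond and S7-C3 drops to a single bond, while C5-C2 rises to a double bond and C2-C4 drops to a single bond. The allyl unit is therefore held at its other end, and by sulfur in place of oxygen. The pyridine ring and the methylthio group stand outside the bonds drawn to change: the ring stays on C2, the methylthio group on C3. At the saddle point S7, C3, O1, C5, C2 and C4 form a ring of six atoms, in the shape of a boat.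

Energies are electronic, at B3LYP-D3(BJ)/def2-SVP in the gas phase, counted from the minimum at the reactant end of the path; how far a bond has come means the share made of its change in Wiberg bond order between the path's two ends. 21.7 kcal/mol is the barrier, -13.3 kcal/mol the reaction energy. At the saddle point S7-C4 measures 2.52 Å (bond order 0.35) and O1-C5 measures 1.86 Å (bond order 0.45). At the saddle point the two forming and breaking bonds have come 42% of their way on the mean; its class, 205 steps computed alike, has a median of 42%, with eight of ten from 40% to 44%: this step lies inside that span. Cut in two at their median reaction energy, -11.7 kcal/mol, these steps part so: the more downhill half has its saddle points at a median of 41%, the other half at 43%: 2 points apart, the more downhill half the less far along, but step by step the tie is weak (a correlation of +0.47 between reaction energy and progress; under +0.50): in this class the two halves do not part clearly; this step is of the more downhill half. Three classes computed alike, in the order of their median reaction energies, each with that median and with the median of how far the bonds have come at its saddle points: 263 steps of the kind a 1,3-dipolar cycloaddition of an azomethine ylide to an alkene: -43.1 kcal/mol, 26%; this step's own class, 205 steps: -11.7 kcal/mol, 42%; 495 steps of the kind a cheletropic loss of sulfur dioxide from a 3-sulfolene to a diene: +1.0 kcal/mol, 54%. Of every 100 steps of this step's class 0 have the bond in S7-C4's place further along at the saddle point, 77 the one in O1-C5's place, and in 23 the two are level or no call can be made; for this step no call can be made. A next step of this step's class has 2 points to allow for around the class's median: eight of ten or more of its steps keep within that. At the more reliable ωB97M-V/def2-TZVP the median reaction energy for the 1,3-dipolar cycloaddition of an azomethine ylide to an alkene would be about -52 kcal/mol in place of -43.1 kcal/mol. At ωB97M-V/def2-TZVP the median reaction energy for the cheletropic loss of sulfur dioxide from a 3-sulfolene to a diene would be about +14 kcal/mol in place of +1.0 kcal/mol.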